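The problem as it is set: for the intramolecular step `C[CH:5](CO[C:9](O)=[O:4])[CH3:7]>>C[C:5](CO[CH:9](O)[OH:4])=[CH2:7]`, how high is the barrier, and where between reactant and product does the transition state stand? On the convention of the answer, barriers are counted from the reactant as the data set optimised it on its own; unless something else is named they are given in electronic energy, in the gas phase, at B3LYP-D3/TZVP. The energies are the RGD1 data set's own, at B3LYP-D3/TZVP; the set assigned the saddle point to this reaction with a trained classifier and reports no path followed from it at a DFT level; bond orders and charges are ours, at B3LYP-D3(BJ)/def2-SVP on the data set's geometries.

The solution begins with the drawn structures. The reactant `C[CH:5]([CH3:7])CO[C:9](=[O:4])O` carries a tertiary hydrogen, H5, on C5 and a methyl hydrogen, H7, on C7. In the product `[CH2:7]=[C:5](C)CO[CH:9](O)[OH:4]` both hydrogens sit on the former carbonyl group. C9-H5 forms and O4-H7 forms, while C5-H5 breaks and C7-H7 breaks. C5-C7 rises to a double bond and C9-O4 drops to a single bond. The reacting atoms C5, C7, H7, O4, C9 and H5 make up a ring of six atoms at the transition state. One molecule stands on each side, so the questions for a solver are what the exchange of bonds costs, how high the saddle point stands, and how the two hydrogens are placed in it.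

The forecaster reasoned that the bonds given up are poorly repaid by those made. It reasoned that a carbon bearing three oxygens should be a reluctant acceptor of a hydride-like hydrogen. The forecaster judged that the tertiary position of H5 and the methyl group on C5 would help only slightly. From these points the forecaster expected a high barrier.

For the balance of the two sides the calculation gives a reaction energy of 34.8 kcal/mol in electronic energy at B3LYP-D3/TZVP in the gas phase (between the molecules of the two sides, each as the data set optimised it on its own). For the climb itself the calculation gives an 86.6 kcal/mol barrier in electronic energy at B3LYP-D3/TZVP in the gas phase (above the reactant as the data set optimised it on its own). On the height of the saddle point, the blind forecast of 68.0 kcal/mol for the barrier in electronic energy at B3LYP-D3/TZVP in the gas phase (above the reactant as the data set optimised it on its own) came out 18.6 kcal/mol too low. For the back reaction the calculation gives a reverse barrier of 51.8 kcal/mol in electronic energy at B3LYP-D3/TZVP in the gas phase (above the product as the data set optimised it on its own).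

Next comes the geometry. The forecaster pictured the hydrogen between the two carbons as roughly balanced between them, and it expected the breaking bond to be already stretched. For the other hydrogen the forecaster reasoned that bonds to oxygen are short, and it expected H7 to lie closer to O4 than to C7.

The calculated saddle point shows lengths of 1.19 Å for C9-H5 and 1.41 Å for O4-H7 and 1.68 Å for C5-H5 and 1.26 Å for C7-H7 at the transition state. The expectation that H7 would lie closer to O4 than to C7 did not hold. For the bond from C5, the forecast of 1.38 Å for C5-H5 came out 0.30 Å too short. For the bond to O4, the forecast of 1.30 Å for O4-H7 came out 0.11 Å too short, which counts as a hit. Between the two breaking bonds, C5-H5 at the transition state, 1.68 Å, is longer than C7-H7, 1.26 Å.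

Distances alone give no share of change, and a second measure is needed: by bond order is meant the Wiberg bond order in the IAO basis, by charge the IAO charge, at B3LYP-D3(BJ)/def2-SVP on the data set's geometries. On the hydrogen H5, C5-H5 has made 76% of its change in bond order at the transition state, and C9-H5 has made 75% of its change in bond order. On the hydrogen H7, C7-H7 has made 41% of its change in bond order, and O4-H7 has made 36% of its change in bond order. Between the two forming bonds, C9-H5 is further along than O4-H7 at the transition state; between the two breaking bonds, C5-H5 is further along than C7-H7 at the transition state. The unevenness is expressed by a synchronicity of 0.78 at the transition state. The two bonds of the ring that keep their atoms show a bond order of 1.31 for C5-C7 at the transition state and a bond order of 1.29 for C9-O4.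

What remains is the position of the saddle point as a whole. The calculation finds that on average the four forming and breaking bonds stand at 57% of their change in bond order, and this is a central transition state.

Answer: a barrier of 86.6 kcal/mol in electronic energy at B3LYP-D3/TZVP in the gas phase (above the reactant as the data set optimised it on its own); a central transition state.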